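Read as drawn, `C/[CH:3]=[CH:1]/COC/[CH:9]=[CH:7]/[C:6](F)=[CH2:2]>>C[C@@H:3]1[CH2:2][C:6](F)=[CH:7][C@H:9]2COC[C@H:1]21` puts a methyl group on C3 and a fluorine on C6. C3 is double-bonded to C1, and C6 stands between the methylene end C2 and C7. A chain of a methylene, an ether oxygen and a second methylene links C1 to C9, and C9 is double-bonded to C7. The new bonds C2-C3 and C9-C1 form. C6-C7 rises to a double bond, while C2-C6, C7-C9 and C3-C1 each drop to a single bond. The product holds a six-membered carbon ring fused to a five-membered ring that contains the oxygen. As drawn, from left to right, this step is an intramolecular Diels-Alder reaction.

From the structures one would expect poorly matched partners in an unactivated alkene at C3-C1. The forecaster reasoned that the fluorine on C6 would neither strongly speed nor strongly hinder the step. It expected a small cost from the methyl group at the forming C2-C3 bond. It reasoned that the tether would ease the entropic and orientational penalty. The forecaster concluded that these effects should leave a thermally accessible barrier. The forecaster reasoned that trading two pi bonds for two sigma bonds should make the step strongly exothermic. It expected a small penalty from the new fused bicycle.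

Unless something else is named, an energy here is an electronic energy at ωB97M-V/def2-TZVP on geometries from B3LYP-D3(BJ)/def2-SVP in the gas phase and a barrier is counted from the reactant at its lowest located minimum. The calculation finds a barrier of 29.6 kcal/mol above the reactant at its lowest located minimum, in electronic energy at ωB97M-V/def2-TZVP//B3LYP-D3(BJ)/def2-SVP in the gas phase. The blind forecast of 24.0 kcal/mol for the barrier in electronic energy above the reactant at its lowest located minimum at ωB97M-V/def2-TZVP//B3LYP-D3(BJ)/def2-SVP in the gas phase proved 5.6 kcal/mol too low.

The same saddle point can be quoted in other kinds of energy. The first step along this series brings a barrier of 30.2 kcal/mol above the reactant at its lowest located minimum, in electronic energy with zero-point energy at ωB97M-V/def2-TZVP//B3LYP-D3(BJ)/def2-SVP in the gas phase. The next one yields a barrier of 29.0 kcal/mol above the reactant at its lowest located minimum, in enthalpy at ωB97M-V/def2-TZVP//B3LYP-D3(BJ)/def2-SVP in the gas phase. Then comes a barrier of 33.2 kcal/mol above the reactant at its lowest located minimum, in free energy (harmonic, 1 atm) at ωB97M-V/def2-TZVP//B3LYP-D3(BJ)/def2-SVP in the gas phase. The treatment of low modes after Grimme gives each vibration an entropy between that of a harmonic oscillator and that of a free rotor, the softer vibrations lying closer to the rotor, while zero-point energy and enthalpy stay harmonic. With that treatment the calculation arrives at a barrier of 32.2 kcal/mol above the reactant at its lowest located minimum, in free energy (low modes after Grimme, 1 atm) at ωB97M-V/def2-TZVP//B3LYP-D3(BJ)/def2-SVP in the gas phase. A change of standard state brings a barrier of 33.2 kcal/mol above the reactant at its lowest located minimum, in free energy (harmonic, 1 M) at ωB97M-V/def2-TZVP//B3LYP-D3(BJ)/def2-SVP in the gas phase. Applied to the low-mode treatment, that change brings a barrier of 32.2 kcal/mol above the reactant at its lowest located minimum, in free energy (low modes after Grimme, 1 M) at ωB97M-V/def2-TZVP//B3LYP-D3(BJ)/def2-SVP in the gas phase.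

The count can also start elsewhere, because the path itself begins at a minimum of its own. From that starting point the climb comes out as a barrier of 26.2 kcal/mol above the minimum at the reactant end of the path, in electronic energy at ωB97M-V/def2-TZVP//B3LYP-D3(BJ)/def2-SVP in the gas phase.

The step ends at the fused product. It has a reaction energy that comes to -39.3 kcal/mol between the reactant and the product, each at its lowest located minimum, in electronic energy at ωB97M-V/def2-TZVP//B3LYP-D3(BJ)/def2-SVP in the gas phase. The blind forecast of -36.0 kcal/mol for the reaction energy in electronic energy between the reactant and the product, each at its lowest located minimum at ωB97M-V/def2-TZVP//B3LYP-D3(BJ)/def2-SVP in the gas phase proved 3.3 kcal/mol too high. The path has a reaction energy that comes to -42.6 kcal/mol between the minima at the two ends of the path, in electronic energy at ωB97M-V/def2-TZVP//B3LYP-D3(BJ)/def2-SVP in the gas phase. It also carries a reaction energy that comes to -38.9 kcal/mol between the minima at the two ends of the path, in electronic energy at B3LYP-D3(BJ)/def2-SVP in the gas phase.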